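What could the forecaster see, and what stayed hidden from it? The forecaster saw the drawn structures, the bonds that change, the level and the medium; it saw no number of the calculation. Every claim below belongs on one side of that line, so the visible side comes first.

What can anyone read off the drawing? The reactant is `CCS[C@H]1C[C@@H:7]2[CH:2]=[N:8][C@@:3]1(C)[N:9]=[N:4]2`. Its main ring is six-membered and holds one nitrogen. C2 and N8 share a double bond. C3 carries a methyl group and is bonded to N8, and the ethylsulfanyl group sits on the ring carbon next to C3. A bridge of two doubly bonded nitrogens, N9 and N4, spans C3 and C7. The other side of the arrow shows `CCS[C@H]1C[CH:7]=[CH:2][N:8]=[C:3]1C` and `[N:4]#[N:9]`. To get there, C3-N9 and N4-C7 break, N9-N4 ends as the triple bond of dinitrogen, C3-N8 and C7-C2 rise to double bonds, and C2-N8 drops to a single bond.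

As drawn, from left to right, this step is a retro-Diels-Alder loss of dinitrogen from the bicyclic adduct of an azine and an alkene.

From the drawing alone, what might one conclude about the saddle point? The forecaster reasoned that the very strong triple bond of dinitrogen and the new conjugation would make the loss strongly downhill. It concluded that the transition state should therefore lie early, on the reactant side. The forecaster expected the two bonds to part out of step. The forecaster reasoned that the methyl group and the lone pair on N8 would stabilise the centre developing at C3, and that C3-N9 should therefore be the longer of the two at the saddle point. C7 was thought to have only its developing allylic link to C2 for support, and its bond to N4 should stay the shorter. On the barrier the forecaster reasoned that bond breaking would have to begin before the energy of the triple bond came back, and that the uneven path and the groups at C3 would lower the cost.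

Each of these claims now needs its number. How far has each breaking bond stretched at the saddle point? The path opens with C3-N9 measuring 1.52 Å at the reactant end of the path, and the saddle point has C3-N9 measuring 1.80 Å at the transition state. The forecast of 2.20 Å for C3-N9 is 0.40 Å longer than the calculated value. The other bridge bond needs the same check. The calculation starts from N4-C7 measuring 1.51 Å at the reactant end of the path and arrives at N4-C7 measuring 1.83 Å at the transition state. The forecast of 1.85 Å for N4-C7 is 0.02 Å longer than the calculated value and counts as a hit. Set side by side, C3-N9 at the transition state, 1.80 Å, and N4-C7, 1.83 Å, are about the same.

Lengths are only one measure of a bond. The bond orders are of Wiberg's kind, in the IAO basis and the charges are IAO charges, at B3LYP-D3(BJ)/def2-SVP. How much of each breaking bond remains at the saddle point? The bond order of C3-N9 at the transition state, 0.57, and that of N4-C7, 0.58, are about the same. What of the remaining bonds on the list? Around the ring the saddle point has a C3-N8 bond order of 1.24 at the transition state, a C7-C2 bond order of 1.24 and a C2-N8 bond order of 1.59. The nitrogen bridge stands at an N9-N4 bond order of 2.33. Has charge moved on the two bridge nitrogens? At N9 the calculation has -0.11 e on N9 at the reactant end of the path, next -0.08 e on N9 at the transition state. At N4 it has -0.10 e on N4 at the reactant end of the path, next -0.06 e on N4 at the transition state.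

Are there stops along the way, and does one bond outrun the other? The path runs in one stage. Along the path N4-C7 and C3-N9 change together. N4-C7 and C3-N9 are about equally far along at the transition state. How much of the change has happened by the saddle point? C3-N9 stands at 37% of its change in bond order at the transition state, and N4-C7 stands at 38% of its change in bond order. The two breaking bonds have made 38% of their change in bond order on average. The blind forecast that the transition state would be early holds: the saddle point is early.

Energy is the last thing to ask about, and its terms have to be fixed beforehand. The level is PBE0-D3(BJ)/def2-SVP//B3LYP-D3(BJ)/def2-SVP in the gas phase and the energies are given in free energy (harmonic, 1 M), unless something else is named; a barrier is counted from the reactant at its lowest located minimum. What does the whole step release? For the two sides the calculation has a reaction energy in free energy (harmonic, 1 M) between the separate, relaxed molecules of the two sides at PBE0-D3(BJ)/def2-SVP//B3LYP-D3(BJ)/def2-SVP in the gas phase that comes to -38.9 kcal/mol. How sensitive is the barrier to a surrounding medium? Going from the gas phase to the SMD (solvation model based on density) continuum model of acetonitrile at B3LYP-D3(BJ)/def2-SVP, in electronic energy, raises the barrier, counted from the reactant at its lowest located minimum, by 1.6 kcal/mol. Going from the gas phase to the SMD (solvation model based on density) continuum model of toluene at B3LYP-D3(BJ)/def2-SVP, in electronic energy, moves the barrier, counted from the reactant at its lowest located minimum, by 1.0 kcal/mol, which counts as about the same. And how high is the barrier itself? On the geometries optimised at B3LYP-D3(BJ)/def2-SVP, the saddle point's and those of the minima on both sides, the barrier in free energy (harmonic, 1 M) above the reactant at its lowest located minimum in the gas phase comes to 5.4 kcal/mol at B3LYP-D3(BJ)/def2-SVP, 4.9 kcal/mol at B3LYP/6-31G(d), 4.2 kcal/mol at B3LYP-D3(BJ)/def2-TZVP, 7.8 kcal/mol at M06-2X/def2-TZVP and 8.9 kcal/mol at PBE0-D3(BJ)/def2-SVP. The blind forecast of 30.0 kcal/mol for the barrier in free energy (harmonic, 1 M) above the reactant at its lowest located minimum at PBE0-D3(BJ)/def2-SVP//B3LYP-D3(BJ)/def2-SVP in the gas phase lies 21.1 kcal/mol over the calculated value. For steps of this kind the more reliable ωB97M-V/def2-TZVP puts the reaction energy about 11 kcal/mol lower than PBE0-D3(BJ)/def2-SVP does, which would make it about -50 kcal/mol in free energy for this step.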